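A chemist drawing this pairing sees the substituents first. The diene `C1CC1/[CH:8]=[CH:5]/[CH:7]=[CH2:3]` has a cyclopropyl group on its end carbon C8, and its other end, C3, is a bare methylene. The alkene `N#C[C:9](C#N)=[CH2:1]` has two cyano groups on C9, and its other carbon, C1, is a bare methylene. Two bonds form on each path, and the practical question is which ends meet, since that fixes which regioisomer you get.

The meta path joins C3 to C9 and C8 to C1: `C1CC1/[CH:8]=[CH:5]/[CH:7]=[CH2:3].N#C[C:9](C#N)=[CH2:1]>>N#C[C:9]1(C#N)[CH2:3][CH:7]=[CH:5][C@@H:8](C2CC2)[CH2:1]1`. Its product has the methylene C1 sitting between the cyclopropyl-bearing carbon and the dicyano carbon. The ortho path joins C3 to C1 and C8 to C9: `C1CC1/[CH:8]=[CH:5]/[CH:7]=[CH2:3].N#C[C:9](C#N)=[CH2:1]>>N#C[C:9]1(C#N)[C@@H:8](C2CC2)[CH:5]=[CH:7][CH2:3][CH2:1]1`. Its product has C8 bonded straight to the dicyano carbon. Both products are six-membered rings. On either path C7-C5 rises to a double bond. C3-C7 drops to a single bond, C5-C8 drops to a single bond, and C9-C1 drops to a single bond.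

From these structures the forecaster reasoned that the two cyano groups would pull electron density out of the alkene and would make C1 the most reactive site for the first bond. It reasoned that the cyclopropyl group would act as a donor and would enlarge the donating orbital lobe at C3. The forecaster expected the strongest orbital match between C3 and C1. The meta path would pair C3 with the less electrophilic C9 and would pair C8 with C1. The forecaster thought that this mismatch would raise the meta barrier. The forecaster expected that the ortho barrier would lie below the meta barrier. The forecaster judged that the cost of bringing the two substituted ends together would partly offset that preference; it guessed a figure for the gap.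

Unless the sentence names something else, read every energy as electronic energy at ωB97M-V/def2-TZVP on geometries from B3LYP-D3(BJ)/def2-SVP in the gas phase and every barrier as measured from the separated molecules. As for the two barriers, the blind forecast that the ortho path would have the lower barrier holds: the barrier in electronic energy above the separated molecules at ωB97M-V/def2-TZVP//B3LYP-D3(BJ)/def2-SVP in the gas phase on the ortho path, 8.5 kcal/mol, is lower than that on the meta path, 13.5 kcal/mol. The blind forecast of 1.5 kcal/mol for the gap by which the ortho path would lie below the other, both barriers taken in electronic energy above the separated molecules at ωB97M-V/def2-TZVP//B3LYP-D3(BJ)/def2-SVP in the gas phase, came out 3.5 kcal/mol too small.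

Now to the transition states, one path at a time. On both paths the reacting atoms form a ring of six atoms. For the progress of each bond, bond orders are Wiberg bond orders in the IAO basis, at B3LYP-D3(BJ)/def2-SVP. The ortho saddle point shows 2.02 Å for C3-C1 and 2.87 Å for C8-C9 at the ortho transition state. At the ortho transition state, C8-C9 is less advanced than C3-C1. Moving to the meta path, the optimised structure has 2.51 Å for C3-C9 and 2.03 Å for C8-C1 at the meta transition state. At the meta transition state, C3-C9 is less advanced than C8-C1.

With both saddle points in view, back to the energy gap between them. In the calculation the ortho path is favoured over the meta path, of the paths computed, and the barrier in electronic energy above the separated molecules at ωB97M-V/def2-TZVP//B3LYP-D3(BJ)/def2-SVP in the gas phase of the meta path lies 5.0 kcal/mol above that of the ortho path.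

Next, how do the two transition states differ, one question at a time? How far along the path does each one stand? The transition state is early in both paths. The mean share of their change in bond order that the two forming bonds have made at the meta transition state, 37%, is larger than that at the ortho transition state, 30%. And how evenly do the two new bonds grow on each path? The synchronicity at the ortho transition state, 0.40, is smaller than that at the meta transition state, 0.66.

What about the two products? The reaction energy in electronic energy between the separate, relaxed molecules of the two sides at ωB97M-V/def2-TZVP//B3LYP-D3(BJ)/def2-SVP in the gas phase on the ortho path, -47.1 kcal/mol, and that on the meta path, -46.2 kcal/mol, are about the same. One more pair of barriers is worth a look. The barrier in electronic energy above the separated molecules at B3LYP-D3(BJ)/def2-SVP in the gas phase on the meta path, 8.0 kcal/mol, is higher than that on the ortho path, 1.0 kcal/mol.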